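What lay before the forecaster were the structures and the bonds that change, along with the level, the medium and the question; no computed number lay before it. The reaction as drawn is `FC(F)(F)[C:9]#[N+:8][S-:2].CC(=O)[C:3]#[CH:7]>>CC(=O)[c:3]1[s:2][n:8][c:9](C(F)(F)F)[cH:7]1`. The step drawn here, read from left to right, is a 1,3-dipolar cycloaddition of a nitrile sulfide to an alkyne. Partner A is `FC(F)(F)[C:9]#[N+:8][S-:2]`, which bears S2, N8 and C9, and partner B is `[CH:7]#[C:3]C(C)=O`, which bears C3 and C7. Two bonds form, C9-C7 and S2-C3. The chain S2, N8, C9 has S2 and C9 as its ends, and the alkyne unit has C3 and C7 as its ends, so each end of one partner meets an end of the other. In partner A, N8 bears a formal positive charge and S2 a formal negative charge, and C9 bears the trifluoromethyl group. In partner B, C3 bears the acetyl group and C7 bears a hydrogen. C9-N8 and C7-C3 are drawn as triple bonds in the partners. In the product the atoms S2, N8, C9, C7 and C3 make up one ring.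

The forecaster reasoned that the barrier would come only from bending the linear dipole and the alkyne substituents. It thought that the trifluoromethyl group would drain the dipole of electron density. It also thought that the acetyl group would leave the alkyne electron-poor. A short-lived dipole of high energy should not have to climb far, the reasoning ran, yet two electron-poor partners should be an imperfect match. The forecaster concluded that the barrier should sit a little above the lowest values such dipoles show. For the geometry, it expected C9-C7 to be the shorter contact at the saddle point. It argued that the long equilibrium bond between sulfur and carbon should keep S2-C3 the longer contact. It pictured sulfur as a large atom reaching its carbon from far away. The forecaster concluded that a very exothermic step should pull the transition state toward the reactant side, and it expected an early geometry.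

What, then, does the saddle point look like? The path runs in one stage, and the saddle point on it has a single imaginary frequency of 250i cm-1. For the carbon-carbon contact, the optimised structure has a C9-C7 distance of 2.47 Å at the transition state. The forecast of 2.20 Å for C9-C7 came out 0.27 Å too short. At the sulfur end, the calculation has an S2-C3 distance of 2.73 Å. The forecast of 2.60 Å for S2-C3 came out 0.13 Å too short, which counts as a hit. The product has a C9-C7 distance of 1.42 Å at the product end of the path and an S2-C3 distance of 1.73 Å.

How far have the new bonds come at the saddle point? Bond orders are Wiberg bond orders in the IAO basis and charges are IAO charges, at B3LYP-D3(BJ)/def2-SVP. The two new bonds stand at a C9-C7 bond order of 0.17 at the transition state and an S2-C3 bond order of 0.17. The bonds drawn as triple in the partners stand at a C9-N8 bond order of 2.19 and a C7-C3 bond order of 2.64. Expressed as progress, C9-C7 has covered 13% of the way to its product bond order, and S2-C3 has covered 14% of the way to its product bond order. The two forming bonds have made 14% of their change in bond order on average. The blind forecast that the transition state would be early holds: the saddle point is early.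

The energies come next. For these, the level is ωB97M-V/def2-TZVP//B3LYP-D3(BJ)/def2-SVP in the gas phase and the energies are given in enthalpy, unless something else is named; a barrier is counted from the complex of the two partners. Between the two minima of the step, the calculation has a reaction energy of -94.5 kcal/mol in enthalpy between the minima at the two ends of the path at ωB97M-V/def2-TZVP//B3LYP-D3(BJ)/def2-SVP in the gas phase. What does it cost to bring the partners into their shapes at the saddle point? The electronic distortion energy of partner A at B3LYP-D3(BJ)/def2-SVP in the gas phase, 8.5 kcal/mol, is larger than that of partner B, 4.6 kcal/mol. Opposite this cost stands an electronic interaction energy of -12.7 kcal/mol between the two distorted partners at the transition state at B3LYP-D3(BJ)/def2-SVP in the gas phase. The frontier orbitals of the two partners offer two pairings. The gap from the HOMO of partner B to the LUMO of partner A at B3LYP-D3(BJ)/def2-SVP, 5.8 eV, is larger than the gap from the HOMO of partner A to the LUMO of partner B at B3LYP-D3(BJ)/def2-SVP, 5.1 eV. Charge moves between the partners as well: partner A has given up 0.04 e of charge at the transition state, and partner B has taken up 0.04 e of charge at the transition state.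

There remains the height of the saddle point itself. Across the functionals, with the saddle point and the minima on both sides kept as optimised at B3LYP-D3(BJ)/def2-SVP, the barrier in enthalpy above the complex of the two partners in the gas phase comes to 6.9 kcal/mol at B3LYP-D3(BJ)/def2-SVP, 10.0 kcal/mol at M06-2X/6-31G(d), 10.2 kcal/mol at M06-2X/def2-TZVP, 5.9 kcal/mol at PBE0-D3(BJ)/def2-SVP and 9.3 kcal/mol at ωB97M-V/def2-TZVP. The blind forecast of 12.0 kcal/mol for the barrier in enthalpy above the complex of the two partners at ωB97M-V/def2-TZVP//B3LYP-D3(BJ)/def2-SVP in the gas phase came out 2.7 kcal/mol too high.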